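Look at the left side of `COC(=O)O[C:1]1=[C:10](C(=O)OC)[C:8](=[O:9])[C:4](=[O:6])[O:2]1>>COC(=O)O[C:1]([C:10](C(=O)OC)=[C:8]=[O:9])=[O:2].[C-:4]#[O+:6]`. You see a five-membered ring of C1, C10, C8, C4 and O2. What sits on it? C1 carries the oxygen of a methyl carbonate group, and C10 carries a methyl ester group. C8 is a ketone carbon bearing O9, and C4 is a carbonyl carbon bearing O6. C4 is bonded to C8 on one side and to the ring oxygen O2 on the other, so two carbonyl carbons stand side by side in the ring.

As drawn, from left to right, this step is a loss of carbon monoxide from a furan-2,3-dione to an alpha-oxoketene.

Now read the right side. Which bonds have to go? Two bonds break, O2-C4 and C4-C8, and C4 leaves with O6 as carbon monoxide. What becomes of the atoms left behind? The ring is open: C10-C1 drops to a single bond, O2-C1 rises to a double bond, and C8-C10 rises to a double bond, while in the departing carbon monoxide C4-O6 rises to a triple bond.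

The saddle point and the minima on both sides were optimised at B3LYP-D3(BJ)/def2-SVP, and every other level here is a single point on those structures. Two questions are open. How high is the barrier on the way to these two products? And how far does that number differ from level to level?

As for the energies, the level is B3LYP-D3(BJ)/def2-SVP in the gas phase and the energies are given in electronic energy, unless something else is named; a barrier is counted from the reactant at its lowest located minimum. The climb to the saddle point comes out as a 22.4 kcal/mol barrier in electronic energy above the reactant at its lowest located minimum at B3LYP-D3(BJ)/def2-SVP in the gas phase. For the whole step the calculation finds a reaction energy of 12.5 kcal/mol in electronic energy between the separate, relaxed molecules of the two sides at B3LYP-D3(BJ)/def2-SVP in the gas phase.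

Now keep those structures and change the level. What do you get with PBE0-D3(BJ)/def2-SVP as a single point? The saddle point stands at a 28.4 kcal/mol barrier in electronic energy above the reactant at its lowest located minimum at PBE0-D3(BJ)/def2-SVP//B3LYP-D3(BJ)/def2-SVP in the gas phase. The whole step comes to a reaction energy of 20.4 kcal/mol in electronic energy between the separate, relaxed molecules of the two sides at PBE0-D3(BJ)/def2-SVP//B3LYP-D3(BJ)/def2-SVP in the gas phase. Set against B3LYP-D3(BJ)/def2-SVP, PBE0-D3(BJ)/def2-SVP//B3LYP-D3(BJ)/def2-SVP raises the barrier, counted from the reactant at its lowest located minimum, by 6.0 kcal/mol, both in electronic energy in the gas phase.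

One name remains, again as a single point on those structures, and here you read a 23.4 kcal/mol barrier in electronic energy above the reactant at its lowest located minimum at ωB97X-D/6-311+G(d,p)//B3LYP-D3(BJ)/def2-SVP in the gas phase. The whole step comes to a reaction energy of 6.8 kcal/mol in electronic energy between the separate, relaxed molecules of the two sides at ωB97X-D/6-311+G(d,p)//B3LYP-D3(BJ)/def2-SVP in the gas phase.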